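`CC[C@@]1(C)C[C@@H:6]2[CH:2]=[N:5][C@@:7]1(C)[N:9]=[N:4]2`

The bonds to find are C7-N9 and N4-C6, in the labelled reaction `CC[C@@]1(C)C[C@@H:6]2[CH:2]=[N:5][C@@:7]1(C)[N:9]=[N:4]2>>CC[C@@]1(C)C[CH:6]=[CH:2][N:5]=[C:7]1C.[N:4]#[N:9]`. As drawn, from left to right, this step is a retro-Diels-Alder loss of dinitrogen from the bicyclic adduct of an azine and an alkene. These two bonds have to be broken, and no bond has to be made between atoms that start out unbonded. Every other change is a change of order between atoms already joined to each other.

The reactant is one bicyclic molecule with two bridgehead carbons, C6 and C7, joined by three bridges of two atoms each. One bridge is N9 and N4, two nitrogens joined by a double bond, with N9 on C7 and N4 on C6. Neither nitrogen carries a hydrogen. The second bridge is C2 and N5, a carbon and a nitrogen joined by a double bond, with C2 on C6 and N5 on C7. C2 carries one hydrogen. The third bridge has no labels: a methylene group on C6, then a quaternary carbon on C7 with a methyl and an ethyl group. C6 carries one hydrogen, and C7 carries a methyl group and no hydrogen.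

Now the changes. C7-N9 breaks and N4-C6 breaks, which frees the nitrogen bridge from both bridgeheads. N9-N4 rises to a triple bond, and the two nitrogens leave as `N#N`. In the remaining bridge, C7-N5 rises to a double bond, C2-N5 drops to a single bond, and C6-C2 rises to a double bond.

The product `CC[C@@]1(C)C[CH:6]=[CH:2][N:5]=[C:7]1C` has one six-membered ring, with a carbon-carbon double bond and a carbon-nitrogen double bond linked through a single bond between carbon and nitrogen. C7 keeps its methyl group and C6 its hydrogen.

Both barriers count from the reactant at its lowest located minimum, at B3LYP-D3(BJ)/def2-SVP, with geometries and harmonic frequencies of that level, as an ideal gas at 298.15 K and 1 atm; in this class one molecule passes through the saddle point. Added here are the changes in zero-point energy and thermal enthalpy and the entropy term, which is minus the temperature times the change in entropy. This reaction's barrier: 6.9 kcal/mol in electronic energy, 5.0 kcal/mol in free energy; the correction is -1.9 kcal/mol. The entropy term alone comes to -0.4 kcal/mol: a single molecule keeps its translation and nearly all its rotation on the way to the saddle point. 214 reactions of the class are counted: their median correction is -2.2 kcal/mol, and four of five run from -2.4 kcal/mol to -1.9 kcal/mol; here it lies at the upper end of that range. A margin of 0.3 kcal/mol around the electronic barrier less 2.2 kcal/mol took in at least four in five of these reactions: keep it for a further reaction. Here: 4.7 kcal/mol with the median correction, 5.0 kcal/mol by the calculation: 0.3 kcal/mol apart, inside the margin.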